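Let us start with the board: `CCC(=O)[C@H]1C[N:5]([Si:8](C)(C)C)[C:1]1=[O:7]>>CCC(=O)[C@H]1C[N:5]=[C:1]1[O:7][Si:8](C)(C)C`. On the left, N5 carries the trimethylsilyl group, and its neighbour C1 carries O7 as a carbonyl oxygen. N5 and C1 are both members of a four-membered ring, and the ring carbon next to C1 bears a propanoyl side chain. On the right, Si8 sits on O7 and N5 is doubly bonded to C1.

As drawn, from left to right, this step is a 1,3-shift of a silyl group from nitrogen to oxygen.

Reading across, Si8-O7 forms and Si8-N5 breaks, while N5-C1 rises to a double bond and C1-O7 drops to a single bond. The carbon skeleton stays untouched.

What should we make of that from the structures alone? The forecaster pictured silicon bridging N5 and O7 at the saddle point. It reasoned that silicon should tolerate that arrangement reasonably well. The forecaster expected a tight geometry all the same. The forecaster thought the ring should loosen the nitrogen-silicon bond and bring the barrier down slightly. For the energy of the step, the forecaster reasoned that the silicon-oxygen bond should be the stronger one. It argued that moving the double bond into the ring would cost energy. It concluded that the cost should outweigh the gain and leave the product above the reactant.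

Now we need a common language for the numbers. Energies are given in electronic energy at ωB97M-V/def2-TZVP//B3LYP-D3(BJ)/def2-SVP in the gas phase and a barrier is counted from the reactant at its lowest located minimum, unless something else is named.

The step costs a 37.2 kcal/mol barrier at ωB97M-V/def2-TZVP//B3LYP-D3(BJ)/def2-SVP in the gas phase, in electronic energy, above the reactant at its lowest located minimum.

The blind forecast of 33.0 kcal/mol for the barrier in electronic energy above the reactant at its lowest located minimum at ωB97M-V/def2-TZVP//B3LYP-D3(BJ)/def2-SVP in the gas phase was 4.2 kcal/mol too low.

Let us walk through the kinds of energy, beginning from that bare electronic value. Next on the board comes a 36.5 kcal/mol barrier at ωB97M-V/def2-TZVP//B3LYP-D3(BJ)/def2-SVP in the gas phase, in electronic energy with zero-point energy, above the reactant at its lowest located minimum.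

The enthalpy of activation is the enthalpy of the saddle point minus the enthalpy of the reactant. For this quantity we write down a 36.2 kcal/mol barrier at ωB97M-V/def2-TZVP//B3LYP-D3(BJ)/def2-SVP in the gas phase, in enthalpy, above the reactant at its lowest located minimum.

The free energy brings a 37.4 kcal/mol barrier at ωB97M-V/def2-TZVP//B3LYP-D3(BJ)/def2-SVP in the gas phase, in free energy (harmonic, 1 atm), above the reactant at its lowest located minimum.

Treating the low modes differently leaves us with a 37.2 kcal/mol barrier at ωB97M-V/def2-TZVP//B3LYP-D3(BJ)/def2-SVP in the gas phase, in free energy (low modes after Grimme, 1 atm), above the reactant at its lowest located minimum.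

A change of standard state puts us at a 37.4 kcal/mol barrier at ωB97M-V/def2-TZVP//B3LYP-D3(BJ)/def2-SVP in the gas phase, in free energy (harmonic, 1 M), above the reactant at its lowest located minimum.

With both treatments in place, we note a 37.2 kcal/mol barrier at ωB97M-V/def2-TZVP//B3LYP-D3(BJ)/def2-SVP in the gas phase, in free energy (low modes after Grimme, 1 M), above the reactant at its lowest located minimum.

Now the level of theory, with the geometries kept as they are.

Level after level on the same structures (the saddle point and the minima on both sides, from B3LYP-D3(BJ)/def2-SVP), the barrier in electronic energy above the reactant at its lowest located minimum in the gas phase reads 41.4 kcal/mol at B3LYP-D3(BJ)/def2-SVP, 39.9 kcal/mol at B3LYP-D3(BJ)/6-31G(d), 38.7 kcal/mol at M06-2X/def2-TZVP, 41.6 kcal/mol at ωB97X-D/def2-SVP and 37.2 kcal/mol at ωB97M-V/def2-TZVP.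

We can also draw one arrow for each method, starting from the level of the geometries. Here, in electronic energy in the gas phase, the change from B3LYP-D3(BJ)/def2-SVP to B3LYP-D3(BJ)/6-31G(d)//B3LYP-D3(BJ)/def2-SVP lowers the barrier, counted from the reactant at its lowest located minimum, by 1.5 kcal/mol.

Then, in electronic energy in the gas phase, the change from B3LYP-D3(BJ)/def2-SVP to M06-2X/def2-TZVP//B3LYP-D3(BJ)/def2-SVP lowers the barrier, counted from the reactant at its lowest located minimum, by 2.7 kcal/mol.

And on the board's last arrow, in electronic energy in the gas phase, the change from B3LYP-D3(BJ)/def2-SVP to ωB97X-D/def2-SVP//B3LYP-D3(BJ)/def2-SVP moves the barrier, counted from the reactant at its lowest located minimum, by 0.2 kcal/mol: the two values count as about the same.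

Where does the step lead?

The path ends at a 10.1 kcal/mol reaction energy at ωB97M-V/def2-TZVP//B3LYP-D3(BJ)/def2-SVP in the gas phase, in electronic energy, between the minima at the two ends of the path.

We also record a 10.1 kcal/mol reaction energy at ωB97M-V/def2-TZVP//B3LYP-D3(BJ)/def2-SVP in the gas phase, in electronic energy, between the reactant and the product, each at its lowest located minimum.

The geometry's own level has a 14.4 kcal/mol reaction energy at B3LYP-D3(BJ)/def2-SVP in the gas phase, in electronic energy, between the minima at the two ends of the path.

The blind forecast of 8.0 kcal/mol for the reaction energy in electronic energy between the reactant and the product, each at its lowest located minimum at ωB97M-V/def2-TZVP//B3LYP-D3(BJ)/def2-SVP in the gas phase was 2.1 kcal/mol too low.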